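`C[Si](C)(C)[C:3](=[CH2:7])[CH2:5][Se@@:9](C)=[O:8]>>C[Si](C)(C)[C:3]([CH2:7][O:8][Se:9]C)=[CH2:5]`

`C[Se@@:9]([CH2:5][C:3](c1ccncc1)=[CH2:7])=[O:8]>>C[Se:9][O:8][CH2:7][C:3](c1ccncc1)=[CH2:5]`

Read from left to right, both reactions drawn here are of one class: each is a [2,3]-sigmatropic rearrangement of an allylic sulfoxide or selenoxide (the Mislow-Evans type).

The single change between the two structures is the group on C3: the trimethylsilyl member carries a trimethylsilyl group there, bonded through silicon, and the 4-pyridyl member carries a 4-pyridyl ring, bonded through the ring carbon opposite the nitrogen. The remainder of the two reactants is identical. Each is an allylic selenoxide: the selenium atom Se9 bears a methyl group and the oxygen O8, and is bonded to the methylene carbon C5. C5 is joined to C3, and C3 is double-bonded to the terminal methylene carbon C7. In both members, C7-O8 forms and C5-Se9 breaks. In the same step, C3-C5 rises to a double bond, C7-C3 drops to a single bond, and Se9-O8 drops to a single bond. At the transition state the reacting atoms form a ring of five atoms. The varied group stands on C3, directly next to C5 and C7, the carbons at which a bond breaks and a bond forms; its own bonds stay as drawn. In each product the group remains on C3, O8 bridges C7 and Se9, Se9 keeps its methyl group, and C5 is the terminal methylene carbon.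

The geometries come from B3LYP-D3(BJ)/def2-SVP for both kinds of energy, the harmonic frequencies from the same level; two barriers that lie 1.0 kcal/mol or less apart count as too close to call; the level and the medium stay the same throughout: B3LYP-D3(BJ)/def2-SVP, in the gas phase; for either member a barrier is the height above the reactant at its lowest located minimum; a free energy here means 298.15 K and an ideal gas at 1 atm for every molecule.

The trimethylsilyl member's barrier stands at 13.0 kcal/mol and the 4-pyridyl member's at 10.0 kcal/mol in electronic energy, a gap of 3.0 kcal/mol with the 4-pyridyl member as the lower.

For the trimethylsilyl member the barrier in free energy is 11.8 kcal/mol, for the 4-pyridyl member it is 10.0 kcal/mol; the gap is 1.8 kcal/mol, and the lower barrier is the 4-pyridyl member's.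

The change from electronic energy to free energy moves the trimethylsilyl member's barrier by -1.2 kcal/mol and the 4-pyridyl member's by 0.0 kcal/mol: the gap (the 4-pyridyl member's barrier less the trimethylsilyl member's) goes from -3.0 kcal/mol to -1.8 kcal/mol and so moves by 1.2 kcal/mol.

Over 155 counted pairs, made of 130 reactions of this class, a gap moves by 0.4 kcal/mol in the median where a barrier moves by 0.3 kcal/mol (sizes alone), and by 1.0 kcal/mol or less in eight pairs of ten; of the 99 pairs with a called gap in electronic energy the order is the same in free energy for 86, the other way round for none and too close to call for 13; this pair is among those counted.

Should a further pair of this class come up, what the gap is in electronic energy serves as the estimate in free energy, and eight of ten stay within 1.0 kcal/mol of that; the barriers themselves move no further in this class: 0.3 kcal/mol in the median against 0.4 kcal/mol; how true the harmonic treatment is lies outside these numbers.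

With 1.2 kcal/mol, the move of this pair's gap lies beyond the allowance of 1.0 kcal/mol; and the order stands: the lower barrier is the 4-pyridyl member's in electronic energy and in free energy.

How often such an estimate holds was counted on some computed cases of the class; for further cases it may hold less often.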